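`[CH:3]#[N+:6][CH2-:5].CC(C)(C)[C:9]#[CH:4]`

C3-C4 and C5-C9 have to be made in `[CH:3]#[N+:6][CH2-:5].CC(C)(C)[C:9]#[CH:4]>>CC(C)(C)[C:9]1=[CH:4][CH:3]=[N:6][CH2:5]1`. Two new bonds, then, and both of them run between carbon atoms. As drawn, from left to right, this step is a 1,3-dipolar cycloaddition of a nitrile ylide to an alkyne.

Start with the left-hand partner, `[CH:3]#[N+:6][CH2-:5]`. It is three heavy atoms in a row: C3 carries one hydrogen and a triple bond to N6, N6 carries the positive charge, and C5 is a methylene end with two hydrogens and the negative charge. The other partner, `CC(C)(C)[C:9]#[CH:4]`, has C4 as its terminal carbon with one hydrogen, C9 as the inner alkyne carbon, and a tert-butyl group on C9. C4-C9 is drawn triple here. As drawn, the step breaks no bond outright.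

C3 joins C4 at one end of the chain, and C5 joins C9 at the other, so a ring closes with N6 between C3 and C5. The product, `CC(C)(C)[C:9]1=[CH:4][CH:3]=[N:6][CH2:5]1`, holds a five-membered ring. Going round it, the atoms are C9, C4, C3, N6 and C5. C4-C9 and C3-N6 are drawn double there, the tert-butyl group stays on C9, and N6 and C5 carry no formal charge. C3 and C4 each keep their one hydrogen, and C5 keeps its two.

Conventions for all the numbers to come. Unless something else is named, barriers are counted from the complex of the two partners and given in electronic energy, in the gas phase, at B3LYP-D3(BJ)/def2-SVP. By bond order is meant the Wiberg bond order in the IAO basis, by charge the IAO charge.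

Now walk the path from the reactant end, with C3, C4, C5 and C9 in view. Where does the transition state lie? The transition state comes at 26% of the stretch of the path in which the bonds change. The atoms to look at now are C3 and C4, and C5 and C9. 26% of the way along the stretch of the path in which the bonds change, the electronic energy at B3LYP-D3(BJ)/def2-SVP in the gas phase lies 12.7 kcal/mol above the complex of the two partners; C3-C4 measures 2.39 Å (bond order 0.23), C5-C9 measures 2.57 Å (0.20).

How high is the barrier on this path? For the path itself the calculation finds a barrier that comes to 12.7 kcal/mol above the complex of the two partners, in electronic energy at B3LYP-D3(BJ)/def2-SVP in the gas phase. Beside it stands a barrier that comes to 14.6 kcal/mol above the complex of the two partners, in electronic energy at ωB97M-V/def2-TZVP//B3LYP-D3(BJ)/def2-SVP in the gas phase.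

How far have the bond changes come at the transition state? Judged by how far the bond changes have come at the transition state, 20% on average (under 40% early, over 60% late), the transition state is early; the per cent of the stretch says where it lies on the way, which is another measure. Along the path the bonds change in one stage.

Then the same four atoms again: C3 and C4, C5 and C9. 99% of the way along the stretch of the path in which the bonds change, the electronic energy at B3LYP-D3(BJ)/def2-SVP in the gas phase lies 72.4 kcal/mol below the complex of the two partners; C3-C4 measures 1.53 Å (bond order 1.07), C5-C9 measures 1.70 Å (0.94). From the point at 99% of that stretch the energy has 15.8 kcal/mol yet to fall to the minimum at the product end of the path. The calculation gives a -88.2 kcal/mol reaction energy between the minima at the two ends of the path, in electronic energy at B3LYP-D3(BJ)/def2-SVP in the gas phase.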